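`COc1ccc(/[CH:7]=[N+:9](/C)[O-:2])cc1.C1[CH:6]=[CH:1]1>>COc1ccc([C@@H:7]2[N:9](C)[O:2][C@@H:1]3C[C@H:6]23)cc1`

`C/[CH:7]=[N+:9](/C)[O-:2].C1[CH:6]=[CH:1]1>>C[C@H:7]1[N:9](C)[O:2][C@H:1]2C[C@@H:6]12`

The two reactions drawn here belong to one class: read from left to right, each is a 1,3-dipolar cycloaddition of a nitrone to an alkene.

The single change between the two structures is the group on C7: the 4-methoxyphenyl member carries a 4-methoxyphenyl ring on that carbon, and the methyl member carries a methyl group. C7 is the carbon end of the nitrone and one of the atoms that receives a new bond, so the varied group stands directly on a reacting atom. In the 4-methoxyphenyl member, the methoxy group sits on the ring position opposite the link to C7, further off from the reacting atoms. The remainder of the nitrone is the same in both members: C7 bears one hydrogen and is double-bonded to N9, N9 bears a methyl group and a positive formal charge, and O2, bonded to N9, bears a negative formal charge. The alkene in both members is cyclopropene, a three-membered ring made up of a methylene carbon and the two doubly bonded carbons C6 and C1. Two bonds form, C7-C6 and O2-C1, and none breaks. C7-N9 drops to a single bond, and C6-C1 drops to a single bond. Each product is a neutral bicycle. Its five-membered ring runs through C7, N9, O2, C1 and C6, and it shares C6-C1 with the three-membered ring, which retains its methylene carbon.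

Which barrier is the lower is said only for gaps over 1.0 kcal/mol; both members' barriers are counted from the separated molecules; the geometries come from B3LYP-D3(BJ)/def2-SVP for both levels; the numbers compared are electronic energies in the gas phase. The 4-methoxyphenyl member's barrier stands at 13.5 kcal/mol and the methyl member's at 11.2 kcal/mol at B3LYP/def2-SVP; the gap is 2.3 kcal/mol, and the lower barrier is the methyl member's. At B3LYP-D3(BJ)/def2-SVP one finds a barrier of 4.8 kcal/mol for the 4-methoxyphenyl member and of 4.3 kcal/mol for the methyl member; the gap, 0.5 kcal/mol, is too close to call. The 4-methoxyphenyl member's barrier moves by -8.7 kcal/mol from B3LYP/def2-SVP to B3LYP-D3(BJ)/def2-SVP, the methyl member's by -6.9 kcal/mol; the methyl member's barrier less the 4-methoxyphenyl member's makes a gap of -2.3 kcal/mol before the change and of -0.5 kcal/mol after, a move of 1.8 kcal/mol. Across 161 counted pairs of 208 reactions in this class, a gap moves by 0.6 kcal/mol in the median where a barrier moves by 8.5 kcal/mol (sizes alone), and by 1.1 kcal/mol or less in eight pairs of ten; the order that is called at B3LYP/def2-SVP, in 95 pairs, stands at B3LYP-D3(BJ)/def2-SVP in 84, is turned round in none and is too close to call in 11; this pair is one of those counted. When a further pair of the class is taken up, the estimate of the gap at B3LYP-D3(BJ)/def2-SVP is the gap at B3LYP/def2-SVP, to within 1.1 kcal/mol in eight cases of ten; the barriers themselves move at least twice as far: 8.5 kcal/mol in the median against 0.6 kcal/mol; these numbers leave aside how near either level comes to the truth. Here the gap moves by 1.8 kcal/mol and so lies beyond the 1.1 kcal/mol that eight of ten keep; the methyl member has the lower barrier at B3LYP/def2-SVP; at B3LYP-D3(BJ)/def2-SVP the two are too close to call.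

How often such an estimate holds was counted on some computed cases of the class; for further cases it may hold less often.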